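Look at the step as drawn: `C[C:2](=O)[O:9]/[C:1](C)=[CH:7]\[C:3](C)=[N:6]\c1ccco1>>C[C:2](=O)[N:6](c1ccco1)/[C:3](C)=[CH:7]\[C:1](C)=[O:9]`. What sits on the atoms that react? Start with C2: it is the carbon of an acetyl group, bearing a methyl group and a carbonyl oxygen, and its third partner is O9. O9 in turn stands on C1, which carries a methyl group and is doubly bonded to C7. C7 bears one hydrogen, and its other neighbour is C3, which carries a methyl group of its own and is doubly bonded to N6. And N6? Besides C3 it bears a furan ring, joined through the ring carbon next to the furan oxygen. Count along from O9 to N6 and you pass C1, C7 and C3: five atoms in a row, with the acetyl group at one end and the furan ring at the other. The step drawn here, read from left to right, is a 1,5-shift of an acyl group from oxygen to nitrogen. Which bonds have to change? N6-C2 forms and O9-C2 breaks. Along the chain, C1-O9 rises to a double bond, C7-C1 drops to a single bond, C3-C7 rises to a double bond and N6-C3 drops to a single bond. What is new in the product? N6 now bears the acetyl group beside the furan ring and C3, and O9 is a ketone oxygen on C1. Geometries from B3LYP-D3(BJ)/def2-SVP; on them electronic energies in the gas phase, barriers from the reactant at its lowest located minimum. 11.8 kcal/mol at M06-2X/def2-TZVP, 9.4 kcal/mol at ωB97M-V/def2-TZVP: this step's barrier moves by -2.4 kcal/mol between the two. Over 146 steps of the class, computed alike, that change has a median of -0.9 kcal/mol; its middle eight tenths run from -1.8 kcal/mol to -0.5 kcal/mol: this step lies under the lower end of that span. For a next step computed alike expect the barrier at ωB97M-V/def2-TZVP within 0.9 kcal/mol of its barrier at M06-2X/def2-TZVP plus the class's median: in the class itself that held for eight of ten or more of the steps. Taken as it is, this step's barrier at M06-2X/def2-TZVP misses the one at ωB97M-V/def2-TZVP by 2.4 kcal/mol; with the median added it reads 10.9 kcal/mol and misses by 1.5 kcal/mol: outside the allowance. The 146 steps counted include this step.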